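We begin with what the forecaster had in hand: the drawn structures, the bonds that change and the question asked, with no number from the calculation. So let us put the same drawing on the board: `C/[N:3]=[N+:7](\C)[N-:8]C1CC1.FC(F)(F)[C:6]#[CH:5]>>C[N:3]1[N:7](C)[N:8](C2CC2)[C:6](C(F)(F)F)=[CH:5]1`. The step drawn here, read from left to right, is a 1,3-dipolar cycloaddition of an azimine to an alkyne. Partner A is `C/[N:3]=[N+:7](\C)[N-:8]C1CC1`, which bears N3, N7 and N8, and partner B is `[CH:5]#[C:6]C(F)(F)F`, which bears C5 and C6.

Reading the drawing, we see a methyl group on N3, another on N7 and a cyclopropyl group on N8. C6 carries the trifluoromethyl group and C5 carries a hydrogen. Two bonds form, N3-C5 and N8-C6, and a ring of five atoms closes through N3, N7, N8, C6 and C5. N3-N7 drops to a single bond, and the triple bond C5-C6 ends as a double bond.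

Now we follow the forecaster's thinking. The forecaster reasoned that an electron-rich dipole and an electron-poor alkyne should be well matched. It reasoned that the nitrogen-nitrogen pi system should be weak and easily redistributed. It expected the entropic cost of bringing two molecules together to come on top of the electronic barrier. The forecaster guessed one figure for the free-energy barrier from these considerations.

For the two new bonds, the forecaster reasoned that N8-C6 should stay the longer one. It thought the cyclopropyl and trifluoromethyl groups should meet at that bond and hold it back. The forecaster thought that C5 should be the more electrophilic carbon and that N3-C5 could draw closer. The forecaster concluded that the transition state should be early, since the dipole should be reactive and the ring closure strongly exergonic.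

Now we turn to the calculation. Barriers are counted from the separated molecules; unless something else is named they are given in free energy (harmonic, 1 M), in the gas phase, at ωB97M-V/def2-TZVP//B3LYP-D3(BJ)/def2-SVP. The path runs in one stage, and its saddle point has a single imaginary frequency of 267i cm-1. Closing the ring comes with a reaction energy in free energy (harmonic, 1 M) between the separate, relaxed molecules of the two sides at ωB97M-V/def2-TZVP//B3LYP-D3(BJ)/def2-SVP in the gas phase that comes to -58.6 kcal/mol.

How high is the climb? With the saddle point and the minima on both sides kept as optimised at B3LYP-D3(BJ)/def2-SVP, the barrier in free energy (harmonic, 1 M) above the separated molecules in the gas phase comes to 10.5 kcal/mol at B3LYP-D3(BJ)/def2-SVP, 15.9 kcal/mol at B3LYP-D3(BJ)/def2-TZVP, 12.0 kcal/mol at M06-2X/6-31G(d), 9.7 kcal/mol at PBE0-D3(BJ)/def2-SVP and 16.0 kcal/mol at ωB97M-V/def2-TZVP. The blind forecast of 22.0 kcal/mol for the barrier in free energy (harmonic, 1 M) above the separated molecules at ωB97M-V/def2-TZVP//B3LYP-D3(BJ)/def2-SVP in the gas phase lies 6.0 kcal/mol over the calculated value.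

Next we ask how the two partners meet. The gap from the HOMO of partner A to the LUMO of partner B at B3LYP-D3(BJ)/def2-SVP, 5.0 eV, is smaller than the gap from the HOMO of partner B to the LUMO of partner A at B3LYP-D3(BJ)/def2-SVP, 8.0 eV. What does each partner pay to reach its geometry at the saddle point? The electronic distortion energy of partner A at B3LYP-D3(BJ)/def2-SVP in the gas phase, 4.9 kcal/mol, is smaller than that of partner B, 10.5 kcal/mol. Against that cost stands an electronic interaction energy of -17.0 kcal/mol between the two distorted partners at the transition state at B3LYP-D3(BJ)/def2-SVP in the gas phase.

We can now measure the new bonds on the optimised structure, which has N3-C5 measuring 2.07 Å at the transition state. The forecast of 2.15 Å for N3-C5 is 0.08 Å longer than the calculated value and counts as a hit. Across the ring we read N8-C6 measuring 2.32 Å. The forecast of 2.35 Å for N8-C6 is 0.03 Å longer than the calculated value and counts as a hit. For scale, the path ends with N3-C5 measuring 1.40 Å at the product end of the path and N8-C6 measuring 1.43 Å.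

How far have the bonds come? The charges are IAO charges and the bond orders are of Wiberg's kind, in the IAO basis, at B3LYP-D3(BJ)/def2-SVP. Back at the transition state, the new bonds carry a bond order of 0.35 for N3-C5 at the transition state and a bond order of 0.24 for N8-C6. The alkyne carbons show a bond order of 2.49 for C5-C6. Along the nitrogen chain we read a bond order of 1.30 for N3-N7 and a bond order of 1.36 for N7-N8.

We can set the charges on the two attacking nitrogens beside each other as well. For one end we have a charge of -0.30 e on N3 at the reactant end of the path and a charge of -0.21 e on N3 at the transition state. For the other we have a charge of -0.30 e on N8 at the reactant end of the path and a charge of -0.22 e on N8 at the transition state.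

Now we put the bond orders on a common scale. N3-C5 has covered 31% of the way to its product bond order, and N8-C6 has covered 22% of the way to its product bond order. The two forming bonds have made 27% of their change in bond order on average. On the look of the saddle point, the blind forecast that the transition state would be early holds: the transition state is early.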